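In `COC/[CH:5]=[CH:1]/[CH2:3][SiH3:9]>>COC[C@H:5]([CH:1]=[CH2:3])[SiH3:9]` one bond has to be made, Si9-C5, and one has to be broken, Si9-C3. As drawn, from left to right, this step is a 1,3-silyl shift of an allylsilane.

Take the two sides atom by atom and accept only what is drawn. On the left the silyl group hangs on C3, a methylene carbon, and C5 carries the methoxymethyl chain and a double bond to C1. On the right the same silicon sits on C5, now a stereocentre, and C3 is the terminal carbon of a vinyl group. In the same step C3-C1 rises to a double bond and C1-C5 drops to a single bond. C3 keeps two hydrogens, C1 and C5 keep one each, so no hydrogen has to move. The chain is open on both sides as drawn, so no ring has to close. The ether oxygen, its methyl group and the three hydrogens on silicon stay as they are. Si9 has to travel from one end of the three-carbon unit C3, C1, C5 to the other. The drawing gives the two ends of that move and leaves the way between them open.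

Terms must be fixed now: unless something else is named, an energy here is an electronic energy at B3LYP-D3(BJ)/def2-SVP in the gas phase, and a barrier is counted from the minimum at the reactant end of the path. Also, the bond orders are of Wiberg's kind, in the IAO basis.

The atom to watch is Si9. How strongly do C3 and C5 each hold it on the way up? In the calculation, at 49% of the stretch of the path in which the bonds change the electronic energy at B3LYP-D3(BJ)/def2-SVP in the gas phase is 48.9 kcal/mol above the minimum at the reactant end of the path, with Si9-C5 at 2.34 Å (bond order 0.23), Si9-C3 at 2.27 Å (0.32).

Is that point the top of the pass? Where does the transition state lie? The transition state comes at 52% of the stretch of the path in which the bonds change. Judged by how far the bond changes have come, the transition state is central. Along the path the bonds change in one stage.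

How high is that pass, and can one level of theory be trusted alone? The calculation gives a 49.2 kcal/mol barrier in electronic energy above the minimum at the reactant end of the path at B3LYP-D3(BJ)/def2-SVP in the gas phase, and beside it stands a 47.2 kcal/mol barrier in electronic energy above the minimum at the reactant end of the path at ωB97M-V/def2-TZVP//B3LYP-D3(BJ)/def2-SVP in the gas phase.

On the far side of the pass the bonds to test again are Si9-C5 and Si9-C3. What hold does silicon have on each of the two carbons there? In the computed path, at 74% of the stretch of the path in which the bonds change the electronic energy at B3LYP-D3(BJ)/def2-SVP in the gas phase is 39.6 kcal/mol above the minimum at the reactant end of the path, with Si9-C5 at 2.11 Å (bond order 0.59), Si9-C3 at 2.50 Å (0.10). At 74% of that stretch the path is not yet at its end: the energy there lies 38.7 kcal/mol above the minimum at the product end of the path. For the step as a whole, the computed result is a reaction energy of 0.9 kcal/mol in electronic energy between the minima at the two ends of the path at B3LYP-D3(BJ)/def2-SVP in the gas phase.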